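Look at the carbons next to the carbonyl carbons in `CC[C:7](C)=[C:9]=O.CC[C:5](C)=[C:1]=O>>CC[C@@:7]1(C)[C:9](=O)[C@@:5](C)(CC)[C:1]1=O`: you find an ethyl group and a methyl group on each. The step drawn here, read from left to right, is a [2+2] cycloaddition of two ketenes to a cyclobutane-1,3-dione. What are the two molecules on the left? They are one and the same compound, `CCC(C)=C=O`, drawn twice, and the labels tell the copies apart. In one copy, C7 bears the ethyl and methyl groups and is doubly bonded to C9, which is doubly bonded to its oxygen. In the other copy, C5 and C1 stand in those places. Neither C7 nor C5 carries a hydrogen. What stands on the right? One molecule, `CC[C@:7]1(C)[C:1](=O)[C@:5](C)(CC)[C:9]1=O`, with a four-membered ring. Which bonds are new? C7-C1 forms and C9-C5 forms, each joining a carbon of one copy to a carbon of the other. And which bonds are gone? The drawing has none lost entirely: C7-C9 drops to a single bond, and C5-C1 drops to a single bond. What surrounds C7 and C5 in the product? Each has four carbon neighbours: its ethyl group, its methyl group, C9 and C1. C9 and C1 are ketone carbons, each with its oxygen. The comparison is of electronic energies in the gas phase; only the level of the energy changes: the geometries are those of B3LYP-D3(BJ)/def2-SVP; a reaction energy is the difference between the separate, relaxed molecules of the two sides. At B3LYP/def2-SVP this step's reaction energy is -24.3 kcal/mol; at B3LYP-D3(BJ)/def2-SVP it is -33.7 kcal/mol; that is a shift of -9.4 kcal/mol. For this class (52 counted steps), the shift has its median at -7.3 kcal/mol; -7.9 kcal/mol to -5.2 kcal/mol holds eight of ten; this step, one of those counted, lies under that span. With a further step of this class in hand, take 7.3 kcal/mol off the value at B3LYP/def2-SVP, and the result estimates its reaction energy at B3LYP-D3(BJ)/def2-SVP, allowing 2.1 kcal/mol (how far the span above reaches from its median); such a margin covers the move from one level to the other and says nothing of the error left at the second. For this step the rule yields -24.3 kcal/mol less 7.3 kcal/mol, that is -31.6 kcal/mol; the calculation at B3LYP-D3(BJ)/def2-SVP has -33.7 kcal/mol; 2.1 kcal/mol apart, inside the margin; a step beyond the span's end nearer the median can still lie inside the margin, which is the span's longer side.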